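`C[C:7]#[CH:3].CC(C)(C)[S:9][OH:5]>>CC(C)(C)[S@:9]([C:7](C)=[CH2:3])=[O:5]`

`C[C:7]#[CH:3].C1CCC([S:9][OH:5])C1>>C[C:7](=[CH2:3])[S@:9](C1CCCC1)=[O:5]`

The pair shown is made of two reactions of a single class: from left to right as drawn, a syn addition of a sulfenic acid to an alkyne over five centres, giving the vinyl sulfoxide each time.

The single change between the two structures is the group on S9: a tert-butyl group in the tert-butyl member, a cyclopentyl group in the cyclopentyl member. The left-hand side of each reaction holds two separate molecules. One is the alkyne, with C3 as its terminal carbon, C7 as its inner carbon and a triple bond between them. The other is the sulfenic acid, in which S9 is singly bonded to O5 and O5 carries H5. The right-hand side of each reaction holds one molecule, the vinyl sulfoxide. It has two bonds that the left-hand side lacks: C3-H5, a new bond at the terminal carbon, and C7-S9, a new bond between the inner carbon and sulfur. One bond, O5-H5, is lost. C3 and C7 are joined by a double bond on the right-hand side, and S9 and O5 are drawn with a double bond there. The changed group stands directly on S9 on both sides, and S9 is an atom whose bonds change. The group's attaching carbon is the quaternary centre of the tert-butyl group and a carbon of the five-membered ring in the cyclopentyl group.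

A difference of 1.0 kcal/mol or less is too close to call; above that, the lower reaction energy is the more negative or less positive one; the same structures, those optimised at B3LYP-D3(BJ)/def2-SVP, are used at both levels; either member's reaction energy is a difference between the separate, relaxed molecules of the two sides: right-hand side less left-hand side; gas phase and electronic energy are common to the four reaction energies.

Taken at B3LYP-D3(BJ)/def2-SVP, the reaction energy is -25.6 kcal/mol in the tert-butyl member's case and -27.5 kcal/mol in the cyclopentyl member's; the two differ by 1.9 kcal/mol, with the cyclopentyl member the lower.

At ωB97M-V/def2-TZVP the reaction energy of the tert-butyl member is -28.5 kcal/mol and that of the cyclopentyl member -30.9 kcal/mol: a difference of 2.4 kcal/mol, and the cyclopentyl member lies lower.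

Subtracting the tert-butyl member's reaction energy from the cyclopentyl member's gives the energy of a formal exchange: the cyclopentyl member's reaction forwards, the tert-butyl member's backwards.

From B3LYP-D3(BJ)/def2-SVP to ωB97M-V/def2-TZVP, -2.9 kcal/mol is the shift of the tert-butyl member's reaction energy and -3.4 kcal/mol that of the cyclopentyl member's; with its sign, the difference is -1.9 kcal/mol before and -2.4 kcal/mol after the change, 0.5 kcal/mol apart.

From 172 reactions of this class 217 pairs were formed and counted: the median shift of a reaction energy is 4.4 kcal/mol in size, the median change of a difference 0.5 kcal/mol; eight in ten differences change by 1.2 kcal/mol or less; a lower member is named at B3LYP-D3(BJ)/def2-SVP in 144 pairs; at ωB97M-V/def2-TZVP that member stays lower in 124, gives way in none, and the call is too close in 20; that count includes this pair.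

In the case of one more pair from this class, the difference at B3LYP-D3(BJ)/def2-SVP serves as the estimate at ωB97M-V/def2-TZVP, to within 1.2 kcal/mol eight times out of ten; the ranking is kept in 124 of 144 ranked pairs; single reaction energies are shifted at least twice as much, 4.4 kcal/mol against 0.5 kcal/mol in the median; what is measured is the change of level, not the error of either level.

Held against that rule, this pair's difference changes by 0.5 kcal/mol, within the rule's 1.2 kcal/mol; the ranking is the same both times: the cyclopentyl member lies lower at B3LYP-D3(BJ)/def2-SVP and at ωB97M-V/def2-TZVP.

How often such an estimate holds was counted on some computed cases of the class; for further cases it may hold less often.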